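Reading the drawing, groups first. In `CCOC(=O)[C:1]#[N+:9][S-:8]` an ethyl ester group sits directly on C1, the carbon end of the three-atom chain C1, N9, S8. N9 carries a formal positive charge, S8 carries a formal negative charge, and C1-N9 is drawn as a triple bond. In `CS[CH:3]=[CH2:5]` a methylthio group sits on C3, which also bears one hydrogen, and C5 at the other end of the double bond is a methylene end with two hydrogens.

The whole step as drawn: `CCOC(=O)[C:1]#[N+:9][S-:8].CS[CH:3]=[CH2:5]>>CCOC(=O)[C:1]1=[N:9][S:8][C@@H:3](SC)[CH2:5]1`. As drawn, from left to right, this step is a 1,3-dipolar cycloaddition of a nitrile sulfide to an alkene.

The two ends of the three-atom chain join the two alkene carbons. C1-C5 forms, linking the carbon with the ester group to the methylene end. S8-C3 forms in the same step, linking the sulfur end of the chain to the carbon with the methylthio group. Two bonds form, and none breaks as drawn. C1-N9 drops to a double bond and C5-C3 drops to a single bond. The nitrogen-sulfur bond is drawn single on both sides, and the ester and methylthio groups pass through unchanged as drawn.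

New in the product is a five-membered ring of C1, N9, S8, C3 and C5, and the formal charges are gone. C1 now bears the ester group and a double bond to N9. C3 now bears two sulfurs, S8 in the ring and the methylthio sulfur outside it, plus one hydrogen, and it is drawn as a stereocentre. C5 is now a ring methylene between C1 and C3.

Barriers from the complex of the two partners, in electronic energy, in the gas phase, on geometries optimised at B3LYP-D3(BJ)/def2-SVP. The two molecules first bind to a complex that lies 1.4 kcal/mol below them at B3LYP/def2-SVP; from the separated molecules the saddle point stands at 6.0 kcal/mol: the barriers here count from the complex, where the climb starts. The depth of the complex is no sharp number here: in a double-zeta basis close partners borrow each other's basis functions, and that lowers both the complex and the transition state by a few kcal/mol against the separated molecules. 7.4 kcal/mol at B3LYP/def2-SVP, 8.1 kcal/mol at B3LYP-D3(BJ)/def2-SVP: this step's barrier moves by +0.7 kcal/mol between the two. Of its class 667 steps are computed alike: for them that move has a median of -2.7 kcal/mol, and eight of ten lie between -3.8 kcal/mol and -1.2 kcal/mol: this step lies over the upper end of that span. The barrier at B3LYP/def2-SVP with the class's median added came within 1.5 kcal/mol of the barrier at B3LYP-D3(BJ)/def2-SVP in eight of ten or more of these steps: allow for as much on a next step of the class. On this step itself 7.4 kcal/mol with the median added gives 4.7 kcal/mol, 3.4 kcal/mol from the 8.1 kcal/mol at B3LYP-D3(BJ)/def2-SVP: outside that allowance; without the median added the miss is 0.7 kcal/mol; this step is itself among the 667 steps counted.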